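Notes for later, straight from the drawing, `CC/[C:2](=[C:7](\C)[CH-:4][N+:8](C)=[CH2:3])[CH3:6]>>CC[C:2](/[C:7](C)=[CH:4]\[N:8](C)[CH3:3])=[CH2:6]`: C2 carries an ethyl group and the methyl carbon C6, which holds H6; C7 carries a methyl group and C4; N8 carries a methyl group and the methylene carbon C3.

The step drawn here, read from left to right, is a [1,6] shift of hydrogen from a methyl group, cis to the dipole on the far carbon of the vinyl group, to the methylene end of a vinyl azomethine ylide, giving an N-methyl-1-aminodiene.

On the left stands a molecule that is neutral overall but has two formal charges, plus on N8 and minus on C4, and C4 bears one hydrogen. It has a double bond between N8 and C3 and another between C2 and C7. The reacting chain runs C6, C2, C7, C4, N8, C3: six heavy atoms, with H6 on C6 at one end and the methylene carbon at the other. On the right stands an uncharged diene made of the four carbons C6, C2, C7 and C4, with N8 bonded to its end carbon C4 as a dimethylamino nitrogen, C3 being one of the two methyl carbons. The new bond is H6-C3, and the bond that is gone is H6-C6: H6 passes from C6 to C3. C3 carries three hydrogens on the product side, and C6 carries two. C6-C2 rises to a double bond, and C7-C4 rises to a double bond. C2-C7 drops to a single bond, and N8-C3 drops to a single bond.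

Each reaction energy is taken between the reactant and the product, each at its lowest located minimum; the two levels differ in how the energy is computed, not in the structures: the geometries are those of B3LYP-D3(BJ)/def2-SVP; all energies are electronic energies in the gas phase.

From M06-2X/def2-TZVP to ωB97M-V/def2-TZVP this step's reaction energy goes from -24.4 kcal/mol to -25.5 kcal/mol; the shift is -1.1 kcal/mol.

In this class, with 127 steps counted, the same change of level shifts the reaction energy by -1.7 kcal/mol in the median, by -2.6 kcal/mol to -1.0 kcal/mol in eight of ten; among those counted, this step lies inside that span.

As to a further step of the class, the estimate of the reaction energy at ωB97M-V/def2-TZVP is the value at M06-2X/def2-TZVP less 1.7 kcal/mol; 0.9 kcal/mol is the margin, as far as that span reaches from the median; what the margin covers is the shift's spread among the counted steps, not the error of either level; a margin of more than half the median (0.9 kcal/mol on 1.7 kcal/mol) leaves the sign of the shift settled in eight cases of ten and its size open between -2.6 kcal/mol and -1.0 kcal/mol: what carries over is which way, not how far.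

Applied to this step, the rule turns -24.4 kcal/mol into -26.1 kcal/mol (less 1.7 kcal/mol), where ωB97M-V/def2-TZVP gives -25.5 kcal/mol; the two values lie 0.6 kcal/mol apart, inside the margin; if the 1.7 kcal/mol is left out, the gap comes to 1.1 kcal/mol.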